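`C[C:4](=[CH2:6])[CH:3]=[C:7](N)N`

Look at the bonds before you look at any number. One bond has to be made: C7-C6 forms, joining the carbon that carries the two amino groups to the methylene end of the chain. Nothing is cut outright. In the drawn structures C7-C3 drops to a single bond, C4-C3 rises to a double bond, and C4-C6 drops to a single bond. You can follow all of this in the labelled reaction `C[C:4](=[CH2:6])[CH:3]=[C:7](N)N>>C[C:4]1=[CH:3][C:7](N)(N)[CH2:6]1`.

What does the starting material look like? It is the open chain `[CH2:6]=[C:4](C)[CH:3]=[C:7](N)N`, in which C6, C4, C3 and C7 stand in a row, with a methyl group on C4. What comes out? The cyclic product `C[C:4]1=[CH:3][C:7](N)(N)[CH2:6]1`, where C7 still holds both amino groups and is now bonded to C6 as well as to C3. At the saddle point the reacting atoms form a ring of four atoms, C6, C4, C3 and C7.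

Now you need a height for this step, and a height always belongs to a level. Let me fix the convention: energies are given in electronic energy at B3LYP-D3(BJ)/def2-SVP in the gas phase, unless something else is named, and a barrier is counted from the minimum at the reactant end of the path. The saddle point and the minima on both sides of it were optimised at B3LYP-D3(BJ)/def2-SVP, and every other level is a single point on those geometries.

So here are the questions to keep open. How high is the climb from the open chain? What does the dispersion term do to it? How does the number move when you change level?

Take the climb itself. The calculation gives a barrier in electronic energy above the minimum at the reactant end of the path at B3LYP-D3(BJ)/def2-SVP in the gas phase that comes to 44.1 kcal/mol. And where does the path end? The calculation gives an 18.7 kcal/mol reaction energy in electronic energy between the minima at the two ends of the path at B3LYP-D3(BJ)/def2-SVP in the gas phase.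

Next, take the dispersion term away. The calculation then gives a barrier in electronic energy above the minimum at the reactant end of the path at B3LYP/def2-SVP//B3LYP-D3(BJ)/def2-SVP in the gas phase that comes to 44.5 kcal/mol. Set against the geometry's own level, at B3LYP-D3(BJ)/def2-SVP, in electronic energy, the D3(BJ) dispersion term moves the barrier, counted from the minimum at the reactant end of the path, by 0.4 kcal/mol, which counts as about the same.

Now move on to the next level by name. There the calculation gives a barrier in electronic energy above the minimum at the reactant end of the path at M06-2X/def2-TZVP//B3LYP-D3(BJ)/def2-SVP in the gas phase that comes to 46.1 kcal/mol. As the calculation has it, going from B3LYP-D3(BJ)/def2-SVP to M06-2X/def2-TZVP//B3LYP-D3(BJ)/def2-SVP, in electronic energy in the gas phase, raises the barrier, counted from the minimum at the reactant end of the path, by 1.9 kcal/mol. For the two ends of the path it gives a 15.5 kcal/mol reaction energy in electronic energy between the minima at the two ends of the path at M06-2X/def2-TZVP//B3LYP-D3(BJ)/def2-SVP in the gas phase.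

One level remains. What does it say about the two ends? The calculation gives a 13.2 kcal/mol reaction energy in electronic energy between the minima at the two ends of the path at ωB97M-V/def2-TZVP//B3LYP-D3(BJ)/def2-SVP in the gas phase. For the climb it gives a barrier in electronic energy above the minimum at the reactant end of the path at ωB97M-V/def2-TZVP//B3LYP-D3(BJ)/def2-SVP in the gas phase that comes to 44.3 kcal/mol. By the calculation, going from B3LYP-D3(BJ)/def2-SVP to ωB97M-V/def2-TZVP//B3LYP-D3(BJ)/def2-SVP, in electronic energy in the gas phase, moves the barrier, counted from the minimum at the reactant end of the path, by 0.2 kcal/mol, which counts as about the same.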